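`C1CC([NH2+:6][BH3-:8])C1.COC[CH:9]=[O:5]`

Look first at the atoms that react. N6 carries a cyclobutyl group, the hydrogen H6, a second hydrogen and the boron B8, and the drawing puts a formal plus on nitrogen and a formal minus on boron. B8 carries H8 and two more hydrogens. In the other molecule C9 is an aldehyde carbon: it bears O5 through a double bond, one hydrogen and a methoxymethyl group. Here is the step: `C1CC([NH2+:6][BH3-:8])C1.COC[CH:9]=[O:5]>>C1CC([NH:6][BH2:8])C1.COC[CH2:9][OH:5]`. The step drawn here, read from left to right, is a transfer of two hydrogens from an amine borane to a carbonyl group.

What must change? Two bonds form, H8-C9 and H6-O5; two break, B8-H8 and H6-N6; and C9-O5 drops to a single bond. From the structures one would expect H8 to move as a hydride to C9 and H6 to move as a proton to O5. The forecaster reasoned that this cooperation would avoid charged intermediates, and it expected a barrier below that of a pure hydride transfer. The forecaster reasoned that the boron-nitrogen product would be less stable than the amine borane lost, and it thought that saturating the carbonyl would gain far more. You would therefore expect a downhill step.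

What follows is electronic energy at ωB97M-V/def2-TZVP on geometries from B3LYP-D3(BJ)/def2-SVP in the gas phase, with each barrier counted from the separated molecules, wherever nothing else is named. How high is the saddle point? The calculation finds a barrier that comes to 4.0 kcal/mol in electronic energy above the separated molecules at ωB97M-V/def2-TZVP//B3LYP-D3(BJ)/def2-SVP in the gas phase. The blind forecast of 22.0 kcal/mol for the barrier in electronic energy above the separated molecules at ωB97M-V/def2-TZVP//B3LYP-D3(BJ)/def2-SVP in the gas phase proved 18.0 kcal/mol too high.

Now the kind of energy. Zero-point energy is the vibrational energy that a molecule keeps even in its lowest state. Put it in and you reach a barrier that comes to 3.7 kcal/mol in electronic energy with zero-point energy above the separated molecules at ωB97M-V/def2-TZVP//B3LYP-D3(BJ)/def2-SVP in the gas phase. Enthalpy comes next, with a barrier that comes to 3.0 kcal/mol in enthalpy above the separated molecules at ωB97M-V/def2-TZVP//B3LYP-D3(BJ)/def2-SVP in the gas phase. Free energy then brings a barrier that comes to 15.9 kcal/mol in free energy (harmonic, 1 atm) above the separated molecules at ωB97M-V/def2-TZVP//B3LYP-D3(BJ)/def2-SVP in the gas phase. Change the treatment of the low modes and you have a barrier that comes to 17.0 kcal/mol in free energy (low modes after Grimme, 1 atm) above the separated molecules at ωB97M-V/def2-TZVP//B3LYP-D3(BJ)/def2-SVP in the gas phase. Last comes the standard state, with a barrier that comes to 14.0 kcal/mol in free energy (harmonic, 1 M) above the separated molecules at ωB97M-V/def2-TZVP//B3LYP-D3(BJ)/def2-SVP in the gas phase and a barrier that comes to 15.1 kcal/mol in free energy (low modes after Grimme, 1 M) above the separated molecules at ωB97M-V/def2-TZVP//B3LYP-D3(BJ)/def2-SVP in the gas phase.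

How far apart do the two zeros lie? Counted from the complex of the two partners the barrier in electronic energy at B3LYP-D3(BJ)/def2-SVP in the gas phase is 13.3 kcal/mol higher than counted from the separated molecules. One caution: in a basis of this size each partner borrows the other's basis functions once the two are close, which lowers the complex and the transition state by a few kcal/mol against the separated molecules (basis-set superposition). Start from the complex and you meet a barrier that comes to 14.7 kcal/mol in electronic energy above the complex of the two partners at ωB97M-V/def2-TZVP//B3LYP-D3(BJ)/def2-SVP in the gas phase. Free energy with the low modes treated after Grimme gives a barrier that comes to 14.7 kcal/mol in free energy (low modes after Grimme, 1 M) above the complex of the two partners at ωB97M-V/def2-TZVP//B3LYP-D3(BJ)/def2-SVP in the gas phase.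

Where does the step lead? The blind forecast of -28.0 kcal/mol for the reaction energy in electronic energy between the separate, relaxed molecules of the two sides at ωB97M-V/def2-TZVP//B3LYP-D3(BJ)/def2-SVP in the gas phase proved 1.9 kcal/mol too low, which counts as a hit. The separate molecules give a reaction energy of -26.1 kcal/mol in electronic energy between the separate, relaxed molecules of the two sides at ωB97M-V/def2-TZVP//B3LYP-D3(BJ)/def2-SVP in the gas phase. The path has a reaction energy of -15.3 kcal/mol in electronic energy between the minima at the two ends of the path at ωB97M-V/def2-TZVP//B3LYP-D3(BJ)/def2-SVP in the gas phase. The same path also has a reaction energy of -14.8 kcal/mol in electronic energy between the minima at the two ends of the path at B3LYP-D3(BJ)/def2-SVP in the gas phase.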